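In the step `C[C:3](=[CH2:4])[C:1](c1cccc(C#N)c1)=[N+:5]=[N-:6]>>C[C:3]1=[C:1](c2cccc(C#N)c2)[N:5]=[N:6][CH2:4]1`, one bond has to be made, C4-N6, and no bond has to break. The reactant holds a chain of five atoms, C4, C3, C1, N5 and N6, with the methylene carbon C4 at one end and the terminal nitrogen N6 at the other. C3 carries a methyl group, and C1 carries a benzene ring with a cyano group in the meta position. N5 bears a formal positive charge and N6 a formal negative one; the drawn product has neither. The methyl group and the aryl ring stay on their carbons. The step drawn here, read from left to right, is a 1,5-electrocyclisation of a vinyldiazo compound to a 3H-pyrazole. The product as drawn contains a five-membered ring with two neighbouring nitrogen atoms. C3-C1 rises to a double bond, and C4-C3 and C1-N5 drop to single bonds.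

Three questions stay open. How high is the saddle point of this step above the reactant? How does that number move when the same structures are evaluated at other levels? And where does the path end, measured against the reactant?

The level is ωB97M-V/def2-TZVP//B3LYP-D3(BJ)/def2-SVP in the gas phase and the energies are given in electronic energy, unless something else is named; a barrier is counted from the reactant at its lowest located minimum. The calculation assigns the step a barrier of 24.8 kcal/mol in electronic energy above the reactant at its lowest located minimum at ωB97M-V/def2-TZVP//B3LYP-D3(BJ)/def2-SVP in the gas phase. Keeping the structures of the saddle point and of the minima on both sides as B3LYP-D3(BJ)/def2-SVP gave them, the barrier in electronic energy above the reactant at its lowest located minimum in the gas phase is 23.7 kcal/mol at B3LYP-D3(BJ)/def2-SVP, 26.5 kcal/mol at M06-2X/6-31G(d), 28.0 kcal/mol at M06-2X/def2-TZVP, 25.3 kcal/mol at ωB97X-D/6-311+G(d,p) and 24.8 kcal/mol at ωB97M-V/def2-TZVP. Each of these values can also be read as a shift against the level that supplied the geometries. In the first comparison, in electronic energy in the gas phase, the change from B3LYP-D3(BJ)/def2-SVP to M06-2X/6-31G(d)//B3LYP-D3(BJ)/def2-SVP raises the barrier, counted from the reactant at its lowest located minimum, by 2.8 kcal/mol. In the second, in electronic energy in the gas phase, the change from B3LYP-D3(BJ)/def2-SVP to M06-2X/def2-TZVP//B3LYP-D3(BJ)/def2-SVP raises the barrier, counted from the reactant at its lowest located minimum, by 4.3 kcal/mol. In the third, in electronic energy in the gas phase, the change from B3LYP-D3(BJ)/def2-SVP to ωB97X-D/6-311+G(d,p)//B3LYP-D3(BJ)/def2-SVP raises the barrier, counted from the reactant at its lowest located minimum, by 1.6 kcal/mol.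

The last question concerns where the step leads. The step has a -12.2 kcal/mol reaction energy in electronic energy between the minima at the two ends of the path at B3LYP-D3(BJ)/def2-SVP in the gas phase. The step shows a -17.8 kcal/mol reaction energy in electronic energy between the minima at the two ends of the path at ωB97M-V/def2-TZVP//B3LYP-D3(BJ)/def2-SVP in the gas phase.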